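`CC[C@@:1]1(c2cc(F)cc(F)c2)[CH2:9][C:6](=O)[O:7]1`

We change one thing on the board: the aryl group on C1. In `CC[C@@]1(c2cc(F)cc(F)c2)CC(=O)O1` that group is 3,5-difluorophenyl, and in `CC[C@@]1(c2ccc(F)cc2)CC(=O)O1` it is 4-fluorophenyl. The phenyl ring carries two fluorines in one member and one fluorine in the other, and everything else in the two structures is identical. Both molecules contain a four-membered ring with one oxygen in it.

Let us write out the step for the 3,5-difluorophenyl member: `CC[C@@:1]1(c2cc(F)cc(F)c2)[CH2:9][C:6](=O)[O:7]1>>CC[C:1](c1cc(F)cc(F)c1)=[O:7].O=[C:6]=[CH2:9]`. The ring comes apart into the ketone `CC[C:1](=[O:7])c1cc(F)cc(F)c1` and ketene, `[CH2:9]=[C:6]=O`. C9-C1 breaks and O7-C6 breaks, while C1-O7 and C9-C6 each rise to a double bond. The varied group is bonded directly to C1, an atom that gives up its bond to C9. It stays attached to that carbon all the way into the ketone.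

So we have three questions. What does moving from one aryl group to the other do to the barrier? What happens at each of the two breaking bonds? Where does the step end?

We begin with the energy scale: barriers are counted from the reactant at its lowest located minimum; unless something else is named they are given in electronic energy, in the gas phase, at ωB97M-V/def2-TZVP//B3LYP-D3(BJ)/def2-SVP. On that scale, going from the 3,5-difluorophenyl member to the 4-fluorophenyl member lowers the barrier in electronic energy above the reactant at its lowest located minimum at ωB97M-V/def2-TZVP//B3LYP-D3(BJ)/def2-SVP in the gas phase by 1.4 kcal/mol, from 55.7 kcal/mol to 54.3 kcal/mol.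

Now we turn to the saddle points, and one definition goes on the board: by bond order is meant the Wiberg bond order in the IAO basis, by charge the IAO charge, at B3LYP-D3(BJ)/def2-SVP. The 3,5-difluorophenyl member has lengths of 2.41 Å for C9-C1 and 1.64 Å for O7-C6 at the transition state of the 3,5-difluorophenyl member. The 4-fluorophenyl member has lengths of 2.43 Å for C9-C1 and 1.60 Å for O7-C6 at the transition state of the 4-fluorophenyl member.

The varied group stands on C1, and the bond to ask about next is C9-C1. Setting the two saddle points side by side, the two members are about the same in the C9-C1 distance, the charge on C9, the charge on C1, the charge on O7 and the charge on C6, all at the transition state.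

Then we look across the ring at the other breaking bond, O7-C6. Here the calculation finds that O7-C6 at the transition state of the 4-fluorophenyl member, 1.60 Å, is shorter than that bond at the transition state of the 3,5-difluorophenyl member, 1.64 Å.

How far has each bond come within a single member? For the first of our pair, C9-C1 is further along than O7-C6 at the transition state of the 3,5-difluorophenyl member. For the second, C9-C1 is further along than O7-C6 at the transition state of the 4-fluorophenyl member.

Where along the path does the saddle point stand? In the calculation, the transition state is central in both members.

Next we go to the end of the step, with ketone and ketene pulled apart. For these separated products, the reaction energy in electronic energy between the separate, relaxed molecules of the two sides at ωB97M-V/def2-TZVP//B3LYP-D3(BJ)/def2-SVP in the gas phase for the 4-fluorophenyl member, 26.7 kcal/mol, is lower than that for the 3,5-difluorophenyl member, 27.8 kcal/mol.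

The board still has room for a second pair of barriers, taken at the level of the geometries. Here the barrier in electronic energy above the reactant at its lowest located minimum at B3LYP-D3(BJ)/def2-SVP in the gas phase for the 3,5-difluorophenyl member, 49.1 kcal/mol, is higher than that for the 4-fluorophenyl member, 47.5 kcal/mol.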